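At the reactant end of the path the molecule is a closed four-membered ring, and the reaction as drawn is `CO[C:2]1=[C:8](OC)[C@@H:9](OC(C)(C)C)[C:4]1=O>>CO[C:2](/[C:8](OC)=[CH:9]\OC(C)(C)C)=[C:4]=O`. As drawn, from left to right, this step is an electrocyclic ring opening of a cyclobutenone to a vinylketene.

The ring atoms are C2, C8, C9 and C4. C2 and C8 share the ring double bond, and each of them carries a methoxy group. C9 carries one hydrogen and a tert-butoxy group and is a stereocentre as drawn. C4 is the carbonyl carbon, joined to C2 and to C9.

Comparing the two sides, one bond breaks: C4-C9. With it the ring is gone, and an open chain stands on the right. C4-C2 rises to a double bond. C4, C2 and the oxygen on C4 then form the ketene unit. C8-C9 rises to a double bond, and C2-C8 drops to a single bond. The methoxy groups stay on C2 and C8, and the tert-butoxy group stays on C9.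

Everything from here on comes from the calculation. The level is B3LYP-D3(BJ)/def2-SVP in the gas phase and the energies are given in electronic energy, unless something else is named; a barrier is counted from the minimum at the reactant end of the path. Bond orders are Wiberg bond orders in the IAO basis. The bond to watch is C4-C9.

Where does C4-C9 stand near the start of the stretch in which the bonds change? In the calculation, at 2% of the stretch of the path in which the bonds change the electronic energy at B3LYP-D3(BJ)/def2-SVP in the gas phase is 18.1 kcal/mol above the minimum at the reactant end of the path, with C4-C9 at 1.64 Å (bond order 0.83).

The path has a single stage. At what point of the stretch is C4-C9 midway through its change? C4-C9 reaches half of its change at 47% of the stretch of the path in which the bonds change.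

Where does the transition state lie? The transition state lies at 58% of that stretch.

How high is it? The climb comes out as a barrier of 33.5 kcal/mol in electronic energy above the minimum at the reactant end of the path at B3LYP-D3(BJ)/def2-SVP in the gas phase. Beside it stands a barrier of 37.6 kcal/mol in electronic energy above the minimum at the reactant end of the path at ωB97M-V/def2-TZVP//B3LYP-D3(BJ)/def2-SVP in the gas phase.

How far has the bond change come at this transition state? Judged by how far the bond change has come at the transition state, 64% (under 40% early, over 60% late), the transition state is late; the per cent of the stretch says where it lies on the way, which is another measure.

Then the bond to look at is again C4-C9. At 96% of the stretch of the path in which the bonds change the electronic energy at B3LYP-D3(BJ)/def2-SVP in the gas phase is 26.0 kcal/mol above the minimum at the reactant end of the path, with C4-C9 at 2.62 Å (bond order 0.11). At 96% of that stretch the path is not yet at its end: the energy there lies 13.5 kcal/mol above the minimum at the product end of the path. Overall the calculation gives a reaction energy of 12.5 kcal/mol in electronic energy between the minima at the two ends of the path at B3LYP-D3(BJ)/def2-SVP in the gas phase.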